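Which atoms actually carry the change? That has to be settled from the reaction as drawn: `Br[c:2]1[cH:6][cH:5]o[cH:7]1.CC[C:4](C)=[S:1]>>CC[C@:4]1(C)[C@@H:7]2O[C@@H:5]([CH:6]=[C:2]2Br)[S:1]1`. At the saddle point the reacting atoms form a ring of six atoms, C7, C2, C6, C5, S1 and C4, and the transition state has the exo shape. As drawn, from left to right, this step is a hetero-Diels-Alder reaction of a diene with a thiocarbonyl compound.

What can be read off the structures? In `Br[c:2]1[cH:6][cH:5]o[cH:7]1`, a five-membered ring, C5 and C7 flank the ring oxygen and C2 carries the bromine. In `CC[C:4](C)=[S:1]`, C4 carries an ethyl and a methyl group and is double-bonded to S1. Two bonds form, C7-C4 and C5-S1. C4-S1 drops to a single bond, as do C7-C2 and C6-C5, and C2-C6 rises to a double bond.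

None of this says what the step costs, and a sceptic has to ask whether that cost depends on the level of theory. The saddle point and the minima on both sides were optimised at B3LYP-D3(BJ)/def2-SVP. The two other levels, M06-2X/6-31G(d) and PBE0-D3(BJ)/def2-TZVP, are single points on those geometries. What follows is electronic energy at B3LYP-D3(BJ)/def2-SVP in the gas phase, with each barrier counted from the separated molecules, wherever nothing else is named.

What does the step to the first of the single-point levels do to the barrier? With B3LYP-D3(BJ)/def2-SVP as the reference, M06-2X/6-31G(d)//B3LYP-D3(BJ)/def2-SVP gives a barrier, counted from the separated molecules, that is 1.2 kcal/mol higher, in electronic energy in the gas phase. And the second single-point level? With B3LYP-D3(BJ)/def2-SVP as the reference, PBE0-D3(BJ)/def2-TZVP//B3LYP-D3(BJ)/def2-SVP moves the barrier, counted from the separated molecules, by no more than 0.5 kcal/mol, in electronic energy in the gas phase: the two values count as about the same.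

A shift still leaves open the height itself. How high is the barrier at each level? With the saddle point and the minima on both sides kept as optimised at B3LYP-D3(BJ)/def2-SVP, the barrier in electronic energy above the separated molecules in the gas phase comes to 7.8 kcal/mol at B3LYP-D3(BJ)/def2-SVP, 9.0 kcal/mol at M06-2X/6-31G(d) and 8.3 kcal/mol at PBE0-D3(BJ)/def2-TZVP.

One question remains: what lies between the two sides of the reaction, once `CC[C@@]1(C)S[C@@H]2C=C(Br)[C@H]1O2` has formed? The calculation arrives at a reaction energy that comes to -11.2 kcal/mol between the separate, relaxed molecules of the two sides, in electronic energy at B3LYP-D3(BJ)/def2-SVP in the gas phase. The next entry for the same two sides is a reaction energy that comes to -15.1 kcal/mol between the separate, relaxed molecules of the two sides, in electronic energy at M06-2X/6-31G(d)//B3LYP-D3(BJ)/def2-SVP in the gas phase. The third is a reaction energy that comes to -16.1 kcal/mol between the separate, relaxed molecules of the two sides, in electronic energy at PBE0-D3(BJ)/def2-TZVP//B3LYP-D3(BJ)/def2-SVP in the gas phase.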